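`C[C@@:8]1([C:2](=O)c2c(F)c(F)c(F)c(F)c2F)[CH:9]=[CH:5][CH:1]=[CH:6]1`

Look at C2, the carbonyl carbon: it is the one position that we vary in this series. Four groups are tried on it: pentafluorophenyl, trifluoromethyl, isopropyl and 4-bromophenyl. The reactants, in that order, are `CC1(C(=O)c2c(F)c(F)c(F)c(F)c2F)C=CC=C1`, `CC1(C(=O)C(F)(F)F)C=CC=C1`, `CC(C)C(=O)C1(C)C=CC=C1` and `CC1(C(=O)c2ccc(Br)cc2)C=CC=C1`. Everything else stays fixed. Each reactant has a five-membered carbon ring with two double bonds, and one ring carbon carries both a methyl group and the carbonyl group.

What happens to that ring? Here is the pentafluorophenyl member with its reacting atoms numbered: `C[C@@:8]1([C:2](=O)c2c(F)c(F)c(F)c(F)c2F)[CH:9]=[CH:5][CH:1]=[CH:6]1>>C[C:8]1=[CH:6][CH:1]=[CH:5][C@H:9]1[C:2](=O)c1c(F)c(F)c(F)c(F)c1F`. In the reactant, C8 carries the methyl group and C2. The C2-C8 bond breaks and the C2-C9 bond forms, and C9 is the ring neighbour of C8. You can picture the carbonyl carbon walking one position around the ring. C9 keeps its hydrogen and now carries the carbonyl group as well. The double bonds of the ring shift too: C9-C5 drops to a single bond and C1-C6 drops to a single bond, while C8-C6 rises to a double bond and C5-C1 rises to a double bond. All four members do this, and the same labels serve in each.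

So what differs? Only the group on C2, and C2 is the very atom that travels from C8 to C9. None of that group's own bonds forms or breaks, as drawn. From the drawings alone you can sort the four groups in two ways. Take the atom attached to C2. The pentafluorophenyl and 4-bromophenyl groups reach it through a ring carbon, and the trifluoromethyl and isopropyl groups reach it through a carbon outside any ring. Now take the halogens. The pentafluorophenyl group has five fluorine atoms, one on every free ring position, and the trifluoromethyl group has three on its single carbon. The 4-bromophenyl group has one bromine atom, on the ring position opposite the carbonyl group. The isopropyl group has no halogen at all, and its attached carbon carries two methyl groups and a hydrogen.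

That leaves three open questions. How high is the barrier in each member? Does either of your groupings sort those barriers? And which other quantity changes from member to member along with them?

One convention first: what follows is electronic energy at ωB97M-V/def2-TZVP on geometries from B3LYP-D3(BJ)/def2-SVP in the gas phase wherever nothing else is named, with each barrier counted from the reactant at its lowest located minimum. Now to the climb for this shift. In the calculation, in rising order of the barrier in electronic energy above the reactant at its lowest located minimum at ωB97M-V/def2-TZVP//B3LYP-D3(BJ)/def2-SVP in the gas phase: the pentafluorophenyl member, 20.2 kcal/mol, and the isopropyl member, 21.1 kcal/mol, about the same; the 4-bromophenyl member, 22.4 kcal/mol; the trifluoromethyl member, 24.3 kcal/mol. The whole series covers a range of 4.1 kcal/mol between the lowest and the highest value of the barrier in electronic energy above the reactant at its lowest located minimum at ωB97M-V/def2-TZVP//B3LYP-D3(BJ)/def2-SVP in the gas phase in the series. Hold that order against your two groupings.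

Which quantity shall we try beside the barrier? Start with the energy of the step itself. Reactant and product differ in where the carbonyl group and the double bonds sit, and that difference has its own value in each member. Computed for each member, in rising order of the reaction energy in electronic energy between the separate, relaxed molecules of the two sides at ωB97M-V/def2-TZVP//B3LYP-D3(BJ)/def2-SVP in the gas phase: the 4-bromophenyl member, -4.2 kcal/mol; the trifluoromethyl member, -2.6 kcal/mol, and the isopropyl member, -2.0 kcal/mol, and the pentafluorophenyl member, -1.6 kcal/mol, about the same.

Next comes the transition state, and for that you need a second convention: bond orders are Wiberg bond orders in the IAO basis, at B3LYP-D3(BJ)/def2-SVP. Two bonds at C2 are in play there, one going and one coming. How far has the shift got at that point? Across the series, the transition state is central in all four members. You can see this in the pentafluorophenyl member, where the two forming and breaking bonds have made 49% of their change in bond order on average at the transition state of the pentafluorophenyl member.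

What do the two bonds do one by one? Stay with the same member: C2-C9 has covered 50% of the way to its product bond order, and C2-C8 has covered 49% of the way to its product bond order. Put as a plain statement, at the transition state of the pentafluorophenyl member, C2-C9 and C2-C8 are about equally far along. How evenly do they change? That transition state has a synchronicity of 1.00 at the transition state of the pentafluorophenyl member.

Now turn to the other fluorine-bearing group. Here C2-C9 has covered 53% of the way to its product bond order at the transition state of the trifluoromethyl member, and C2-C8 has covered 46% of the way to its product bond order. The calculation assigns that saddle point a synchronicity of 0.93 at the transition state of the trifluoromethyl member.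

What about the group with no halogen? With isopropyl on C2, C2-C9 has covered 43% of the way to its product bond order at the transition state of the isopropyl member, and C2-C8 has covered 55% of the way to its product bond order. Its evenness comes out as a synchronicity of 0.87 at the transition state of the isopropyl member.

One group remains, the one with the bromine atom. For this ring, C2-C9 has covered 45% of the way to its product bond order at the transition state of the 4-bromophenyl member, and C2-C8 has covered 53% of the way to its product bond order. Its transition state comes with a synchronicity of 0.92 at the transition state of the 4-bromophenyl member.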